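What happens in `CO[C:1]([C:4](C)=[O:9])=[C:8](C)[CH3:3]>>CO/[C:1](=[C:4](\C)[OH:9])[C:8](C)=[CH2:3]`, and how far does its barrier depend on the kind of calculation?

The bond H3-O9 has to be made and the bond H3-C3 has to be broken. The step drawn here, read from left to right, is a [1,5] sigmatropic shift of hydrogen from a methyl group, cis to the carbonyl group, to the oxygen of an enone or enal, giving a dienol. The reactant, `CO[C:1]([C:4](C)=[O:9])=[C:8](C)[CH3:3]`, has a double bond between C8 and C1. C1 carries a methoxy group and C4, the carbonyl carbon, which bears O9 and a methyl group. C8 carries two methyl groups, and C3, the carbon of one of them, bears H3. In the product, `[CH2:3]=[C:8](C)/[C:1](OC)=[C:4](/C)[OH:9]`, O9 bears the former H3 as a hydroxyl group and C3 is a methylene end. C3-C8 rises to a double bond and C8-C1 drops to a single bond. C1-C4 rises to a double bond and C4-O9 drops to a single bond.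

Electronic energies in the gas phase, barriers from the reactant at its lowest located minimum; both levels on geometries from B3LYP-D3(BJ)/def2-SVP. This step's barrier is 28.5 kcal/mol at B3LYP-D3(BJ)/def2-SVP and 31.8 kcal/mol at ωB97M-V/def2-TZVP: it moves by +3.3 kcal/mol. The median move among 225 steps of its class computed alike is +2.9 kcal/mol; eight of ten of those steps lie between +2.1 kcal/mol and +3.7 kcal/mol: this step lies inside that span. What carries over to a next step computed alike is the barrier at B3LYP-D3(BJ)/def2-SVP plus the class's median, with an allowance of 0.8 kcal/mol, as an estimate of the barrier at ωB97M-V/def2-TZVP: no fewer than eight of ten counted steps lay within the allowance. This step's own two misses: 3.3 kcal/mol with nothing added, 0.4 kcal/mol with the median added (31.4 kcal/mol against 31.8 kcal/mol); the second is within the allowance. This step belongs to the 225 steps counted.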